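`C[C:4](=[CH2:1])[O:6][CH2:8]/[CH:9]=[CH:3]/C#N`

I start at one position: the group on C3. Eight groups go there: cyano, trifluoromethyl, methoxy, phenyl, trimethylsilyl, chloro, methyl and ethyl. The rest of the molecule stays the same in all eight. I take the cyano member as my drawing: `C=C(C)OC/C=C/C#N`. Its labelled step is `C[C:4](=[CH2:1])[O:6][CH2:8]/[CH:9]=[CH:3]/C#N>>C[C:4]([CH2:1][C@H:3](C#N)[CH:9]=[CH2:8])=[O:6]`.

What do all members share? One carbon-carbon bond forms, C1-C3. One carbon-oxygen bond breaks, O6-C8. C4-O6 rises to a double bond. C8-C9 rises to a double bond. C1-C4 drops to a single bond, and C9-C3 drops to a single bond. Six atoms react, C1, C4, O6, C8, C9 and C3, and they form a ring at the transition state.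

Where does the varied group sit? Directly on C3, the alkene carbon that takes up the new bond. C3 is joined to C9, C9 to C8, and C8 to O6. I sort the groups by the atom that joins them to C3. Carbon does it in five members: cyano, trifluoromethyl, phenyl, methyl and ethyl. In the methoxy member it is oxygen, in the trimethylsilyl member silicon, in the chloro member chlorine.

Two questions stand open. How high is the climb in each member? Which other quantity changes along with it?

I need energies now. Barriers are counted from the reactant at its lowest located minimum; unless something else is named they are given in electronic energy, in the gas phase, at ωB97M-V/def2-TZVP//B3LYP-D3(BJ)/def2-SVP. I go pair by pair. I begin with the cyano and trifluoromethyl members: the barrier in electronic energy above the reactant at its lowest located minimum at ωB97M-V/def2-TZVP//B3LYP-D3(BJ)/def2-SVP in the gas phase for the trifluoromethyl member, 32.5 kcal/mol, is lower than that for the cyano member, 35.0 kcal/mol. Next I set methoxy beside phenyl: the barrier in electronic energy above the reactant at its lowest located minimum at ωB97M-V/def2-TZVP//B3LYP-D3(BJ)/def2-SVP in the gas phase for the methoxy member, 32.9 kcal/mol, and that for the phenyl member, 32.3 kcal/mol, are about the same. Then come the trimethylsilyl and chloro members: the barrier in electronic energy above the reactant at its lowest located minimum at ωB97M-V/def2-TZVP//B3LYP-D3(BJ)/def2-SVP in the gas phase for the trimethylsilyl member, 31.9 kcal/mol, is lower than that for the chloro member, 33.8 kcal/mol. The methyl and ethyl members remain: the barrier in electronic energy above the reactant at its lowest located minimum at ωB97M-V/def2-TZVP//B3LYP-D3(BJ)/def2-SVP in the gas phase for the methyl member, 32.5 kcal/mol, and that for the ethyl member, 32.3 kcal/mol, are about the same. Across all eight I note a range of 3.1 kcal/mol between the lowest and the highest value of the barrier in electronic energy above the reactant at its lowest located minimum at ωB97M-V/def2-TZVP//B3LYP-D3(BJ)/def2-SVP in the gas phase in the series.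

Now one quantity at a time. I take the breaking bond. How long is O6-C8 at the saddle point? In the calculation, in rising order of the length of O6-C8 at the transition state: the trifluoromethyl member, 1.87 Å; the chloro member, 1.91 Å, and the ethyl member, 1.91 Å, and the methyl member, 1.92 Å, and the trimethylsilyl member, 1.92 Å, and the cyano member, 1.93 Å, about the same; the phenyl member, 1.97 Å; the methoxy member, 2.01 Å.

Next I ask how far the bonds have changed, and I fix my terms for that. The bond orders are of Wiberg's kind, in the IAO basis and the charges are IAO charges, at B3LYP-D3(BJ)/def2-SVP. Where does the saddle point stand on the path? The transition state is central in all eight members. I pick out the methoxy member. C1-C3 has covered 30% of the way to its product bond order at the transition state of the methoxy member, and O6-C8 has covered 62% of the way to its product bond order. For the cyano member I check the same pair of bonds. At the transition state of the cyano member, C1-C3 is less advanced than O6-C8. The two forming and breaking bonds have made 44% of their change in bond order on average at the transition state of the cyano member.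

My last question: how evenly do the bonds change? The computed structures give a synchronicity of 0.66 at the transition state of the methoxy member, beside a synchronicity of 0.73 at the transition state of the cyano member and a synchronicity of 0.79 at the transition state of the trifluoromethyl member.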